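`Cc1ccc([C:9]#[N+:6][CH-:1]/[CH:3]=[CH:7]/C)cc1`

The one bond I have to make is C9-C7, in `Cc1ccc([C:9]#[N+:6][CH-:1]/[CH:3]=[CH:7]/C)cc1>>Cc1ccc([C:9]2=[N:6][CH:1]=[CH:3][C@@H:7]2C)cc1`. No bond is drawn breaking. C9-N6 drops from a triple to a double bond, C3-C7 drops to a single bond, and C1-C3 rises to a double bond. I note the groups next. C9 carries the aryl ring with its methyl group, and C7 carries a methyl group of its own. C1 and C3 each carry one hydrogen. The product holds a five-membered ring.

The step drawn here, read from left to right, is a 1,5-electrocyclisation of a C-vinyl nitrile ylide.

I set out my questions now. How long is the new bond at the saddle point? How far has it come there? What do C1-C3, C3-C7 and C1-N6 look like at that point? Does charge shift at either end of the new bond? How high is the climb, and where does the step end?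

I take the geometry to begin with. The calculation locates the saddle point with a single imaginary frequency of 284i cm-1 and a C9-C7 distance of 2.43 Å at the transition state. The finished ring has a C9-C7 distance of 1.52 Å at the product end of the path.

Distance alone leaves my second question open, and I turn to bond orders. Here, by bond order is meant the Wiberg bond order in the IAO basis, by charge the IAO charge, at B3LYP-D3(BJ)/def2-SVP. The new bond has a C9-C7 bond order of 0.32 at the transition state, and C9-C7 has made 25% of its change in bond order. I move along the chain of atoms to the remaining bonds. The same structure has a C1-C3 bond order of 1.35, a C3-C7 bond order of 1.53 and a C1-N6 bond order of 1.40. The transition state is early. The path runs in one stage.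

Now the charges, atom by atom. One end of the new bond is C9 with a charge of -0.06 e at the reactant end of the path, and it becomes C9 with a charge of 0.00 e at the transition state. The other end is C7 with a charge of -0.14 e at the reactant end of the path, and it becomes C7 with a charge of -0.15 e at the transition state.

That settles the structures, and I am ready for the energies. The level is ωB97M-V/def2-TZVP//B3LYP-D3(BJ)/def2-SVP in the gas phase, the energies are given in free energy (low modes after Grimme, 1 M) and a barrier is counted from the reactant at its lowest located minimum, unless something else is named. The climb to the saddle point comes out as a 9.7 kcal/mol barrier above the reactant at its lowest located minimum, in free energy (low modes after Grimme, 1 M) at ωB97M-V/def2-TZVP//B3LYP-D3(BJ)/def2-SVP in the gas phase. The step ends with a reaction energy that comes to -44.3 kcal/mol between the reactant and the product, each at its lowest located minimum, in free energy (low modes after Grimme, 1 M) at ωB97M-V/def2-TZVP//B3LYP-D3(BJ)/def2-SVP in the gas phase.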